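The forecaster saw the drawn structures, the list of bonds that change and the method to be used; it saw no energy, no geometry and no bond order. The reactant is `[CH2:8]=[CH:6]/[C:4](O)=[CH:5]/O`, a four-carbon chain with hydroxyl groups on C4 and C5. In the step under discussion, `O/[CH:5]=[C:4](\O)[CH:6]=[CH2:8]>>O[C:5]#[C:4]O.[CH:8]#[CH:6].[H][H]`, this molecule falls into three fragments: `O[C:5]#[C:4]O`, `[CH:8]#[CH:6]` and `[H][H]`. C4-C6 breaks, C5-H5 breaks, C8-H8 breaks, and H5-H8 forms. The reacting atoms close a ring of six atoms at the transition state.

From these structures the forecaster reasoned that three strong bonds would be given up in exchange for one bond between the hydrogens and the added multiple-bond character of the two carbon fragments. It reasoned that such an exchange should cost much energy, and that the transition state should therefore lie close to the products. The barrier was expected to be very high and to exceed the reaction energy. The forecaster thought that the hydroxyl groups would ease the departure of hydrogen from C5, and that they would not alter the character of the step. The forecaster argued that C8 would have no such help, so its bond to H8 should be held back among the breaking bonds. The forecaster mistakenly judged the central carbon-carbon bond to be the weakest of the three (in a conjugated diene it is at least as strong as the vinylic C-H bonds), and it expected that bond to be strongly stretched at the saddle point.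

The geometry comes before the energies. In the reactant the calculation gives C4-C6 at 1.46 Å at the reactant end of the path and C8-H8 at 1.09 Å. The saddle point located by the calculation has lengths of 0.87 Å for H5-H8 and 1.53 Å for C5-H5 and 2.39 Å for C4-C6 and 1.76 Å for C8-H8 at the transition state. It carries a single imaginary frequency of 912i cm-1, and within that mode C8-H8 makes up 58% of the stretching of the four forming and breaking bonds in the imaginary mode.

For the electronic description, bond orders are Wiberg bond orders in the IAO basis and charges are IAO charges, at B3LYP-D3(BJ)/def2-SVP. By this count the calculation finds that on average the four forming and breaking bonds stand at 74% of their change in bond order at the transition state. The calculation also finds that at the transition state, C8-H8 and C4-C6 are about equally far along. The guess that C8-H8 would be held back among the breaking bonds did not hold: at the saddle point it is longer than C5-H5. As for the course of the path, along the path the bonds change in one stage.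

The energies need a convention: the level is M06-2X/def2-TZVP//B3LYP-D3(BJ)/def2-SVP in the gas phase and the energies are given in electronic energy, unless something else is named; a barrier is counted from the minimum at the reactant end of the path. The calculation gives a reaction energy of 102.1 kcal/mol in electronic energy between the minima at the two ends of the path at M06-2X/def2-TZVP//B3LYP-D3(BJ)/def2-SVP in the gas phase. The climb to the saddle point comes out as a barrier of 145.2 kcal/mol in electronic energy above the minimum at the reactant end of the path at M06-2X/def2-TZVP//B3LYP-D3(BJ)/def2-SVP in the gas phase.

The verdicts can now be taken item by item. On the position of the saddle point along the path, the blind forecast that the transition state would be late holds: the transition state is late. On the carbon-carbon distance, the blind forecast of 2.15 Å for C4-C6 at the transition state came out 0.24 Å too short. On the terminal bond to hydrogen, the forecast of 1.45 Å for C8-H8 came out 0.31 Å too short. On the energy, the blind forecast of 98.0 kcal/mol for the barrier in electronic energy above the minimum at the reactant end of the path at M06-2X/def2-TZVP//B3LYP-D3(BJ)/def2-SVP in the gas phase came out 47.2 kcal/mol too low.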